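Made and broken in `O[C:2]1=[CH:8]O[CH2:5][CH2:1][NH:9]1>>O/[C:2]([C@@H:8]1O[CH2:5]1)=[NH+:9]/[CH2-:1]`: C5-C8 is the bond to make, C5-C1 the bond to break. A class here gathers steps in which the same bonds change; in this step a carbon-carbon bond forms, a carbon-carbon bond breaks, a carbon-nitrogen single bond becomes a double bond and a carbon-carbon double bond becomes a single bond; its fellow members are steps that start from one molecule, from a public data set, recomputed here. Of a structure only the changing bonds, and which of them have an atom in common, decide on membership; 9 non-hydrogen atoms is the largest member's size. The reactant is a six-membered ring of C2, C8, the ring oxygen, C5, C1 and N9. C2 and C8 are joined by a double bond. C2 bears a hydroxyl group and is bonded to N9, which carries one hydrogen. C8 bears one hydrogen and the ring oxygen. C5 and C1 are both methylene carbons: C5 is attached to the ring oxygen, C1 to N9. In the step, C2-C8 drops to a single bond. What is new in the product is a three-membered ring of C5, C8 and the oxygen, attached to C2 through C8. C8 now bears that ring's two bonds, its hydrogen and its link to C2. C5 is a methylene carbon between C8 and the oxygen. C2 bears a double bond to N9 beside its hydroxyl group. N9 has a formal positive charge, and C1 is a methylene end on N9 with a formal negative charge. Measured from the minimum at the reactant end of the path, the two barriers share one level, B3LYP-D3(BJ)/def2-SVP in the gas phase, which also gave geometries and harmonic frequencies; in this class one molecule passes through the saddle point. No vibration is ever at rest; what all of them keep at absolute zero is the zero-point energy, and its change enters the barrier. The electronic barrier of this step, 86.8 kcal/mol, becomes 83.1 kcal/mol with zero-point energy: the correction amounts to -3.7 kcal/mol. 36 of this class's steps give a median correction of -2.8 kcal/mol; their middle four fifths span -3.6 kcal/mol to -1.4 kcal/mol; the step told here lies under that range. A margin of 1.4 kcal/mol around the electronic barrier less 2.8 kcal/mol took in at least four in five of these steps: keep it for a further step. Here: 86.8 kcal/mol less 2.8 kcal/mol leaves 84.0 kcal/mol, against 83.1 kcal/mol computed: 0.9 kcal/mol apart, inside the margin; the margin is the longer of that range's two sides from the median, so a step beyond the end nearer the median can still lie inside it.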